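Bonds to sort out in `C[C:6]1=[CH:5][C:4](=O)[C@@H:7]1c1ccco1>>C/[C:6]([CH:5]=[C:4]=O)=[CH:7]/c1ccco1`: C4-C7 has to break, and the three other changes are changes of bond order along the carbon chain C4-C5-C6-C7.

As drawn, from left to right, this step is an electrocyclic ring opening of a cyclobutenone to a vinylketene.

The reactant is a four-membered carbon ring, with C4, C5, C6 and C7 in that order around it. C4 is the carbonyl carbon, and its oxygen lies outside the ring. C5 carries one hydrogen and is double-bonded to C6, and C6 carries the methyl group. C7 is the saturated ring carbon and the stereocentre: it carries one hydrogen and a furan ring, attached through the furan carbon next to the furan oxygen. C7 is bonded to both C4 and C6, and that closes the ring.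

Now the changes. C4-C7 breaks, and the four-membered ring opens to a chain. C4-C5 rises to a double bond. C6-C7 rises to a double bond. C5-C6 drops to a single bond. The oxygen, the methyl group, the furan ring and both hydrogens stay on the carbons that carried them in the reactant.

What is new in the product: C4 is now the central carbon of a ketene, double-bonded to C5 on one side and to its oxygen on the other. C7 has lost its stereocentre and is an alkene carbon bearing hydrogen and the furan ring. As drawn, the furan ring and the methyl group lie on opposite sides of C6-C7.

Both barriers are electronic energies in the gas phase, counted from the minimum at the reactant end of the path, on geometries from B3LYP-D3(BJ)/def2-SVP. This step's barrier reads 25.6 kcal/mol at B3LYP-D3(BJ)/def2-SVP and 24.0 kcal/mol at B3LYP-D3(BJ)/def2-TZVP, a move by -1.6 kcal/mol. Of its class 91 steps are computed alike: for them that move has a median of -1.4 kcal/mol, and eight of ten lie between -1.9 kcal/mol and -1.1 kcal/mol: this step lies inside that span. For a next step of this class computed alike: add the class's median to the barrier at B3LYP-D3(BJ)/def2-SVP and allow for 0.5 kcal/mol: so near the sum came to the barrier at B3LYP-D3(BJ)/def2-TZVP in eight of ten or more of these steps. For this step the sum is 24.2 kcal/mol and the barrier at B3LYP-D3(BJ)/def2-TZVP 24.0 kcal/mol: 0.2 kcal/mol apart, within the allowance.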